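The question: how high is the barrier of the step `COc1cc(/C=N/n2c(-c3ccccc3)nnc2[S@@:7]([CH2:6][CH:3]=[CH2:9])=[O:1])c(Br)cc1O>>n1nc(-c2ccccc2)n(c1[S:7][O:1][CH2:9][CH:3]=[CH2:6])/N=C/c1c(cc(c(c1)OC)O)Br`, and how long are C9-O1 and C6-S7 at its transition state?

The forecaster thought that O1 should attack C9 while C6-S7 would break, and that the double bond should move from C3-C9 to C3-C6, with S7-O1 dropping from a double to a single bond. The forecaster assumed that all of this would happen in one concerted act. For the barrier, the forecaster reasoned that simple allyl aryl sulfoxides should rearrange at or slightly above room temperature. It inferred a first estimate of the barrier from that comparison. The forecaster argued that the electron-poor triazole ring on sulfur should stabilise the developing sulfenate. It reasoned that this heteroaryl group should make sulfur a better acceptor and weaken C6-S7, so the barrier should come out slightly lower. The forecaster judged that the distant hydrazone, bromo and methoxy substituents should matter little. For the transition state, the forecaster pictured a cyclic arrangement of S7, O1, C9, C3 and C6. It expected C6-S7 to be long there, given the large radius of sulfur. It expected C9-O1 to stay short of a normal bond, because bond breaking and bond making should remain roughly balanced.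

In kind, the step is a [2,3]-sigmatropic shift of an allyl sulfoxide. Both energies and geometries come from OrbMol v2, which is a neural network potential. Gas-phase electronic energy is meant, counted from the minimum on the reactant side.

The calculated step has a barrier of 20.4 kcal/mol, and the blind guess of 20.0 kcal/mol for the barrier was 0.4 kcal/mol too low. The same computation finds a reaction energy that comes to -7.6 kcal/mol from start to end of the path. The path was followed from one initial conformer.

Wiberg bond orders come from GFN2-xTB. The transition state shows a bond order of 1.64 for S7-O1 in the transition structure, a bond order of 1.49 for C3-C6 and a bond order of 1.46 for C9-C3. For the two bonds drawn as changing, the computed structure has a bond order of 0.35 for C6-S7 and a bond order of 0.32 for C9-O1.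

What remains is the geometry of these two bonds. The reactant has C6-S7 of length 1.84 Å at the start of the path. The computed saddle point gives C6-S7 at 2.43 Å at the transition state; the guess of 2.40 Å for C6-S7 turned out 0.03 Å too short. In the product the calculation yields C9-O1 measuring 1.44 Å at the path's product end. The transition state has a C9-O1 length of 2.05 Å at the saddle point, and the forecast of 2.10 Å for C9-O1 was 0.05 Å too long. The potential was trained to match ωB97M-V/def2-TZVPD. The energy of the saddle point was lowered by three tenths of a kcal/mol, to match DFT on similar steps. The sign of the gas-phase reaction energy is no guide to solution, where an allylic sulfoxide is as a rule favoured over its sulfenate, though less so with an electron-poor ring on sulfur.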